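Two bonds change in `C1CC1[S-:2].CC(C)(C)[S:9][S:7]C>>CC(C)(C)[S:9][S:2]C1CC1.C[S-:7]`: S2-S9 forms and S9-S7 breaks. I start with what the drawing gives me. The anion on the left is built on a ring of three carbons. S2 carries the negative charge on the left. S9 keeps its tert-butyl group throughout. Its sulfur neighbour changes: S7 on the left, S2 on the right. S7 keeps its methyl group and carries the negative charge on the right. So one charge goes in on one sulfur and comes out on another.

The step drawn here, read from left to right, is a thiol-disulfide exchange, in which a thiolate attacks one sulfur of a disulfide and the other sulfur leaves as a thiolate. This calculation treats one thiolate anion and one disulfide in a continuum model of the solvent, with no explicit solvent molecule and with no thiol or added base.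

Now I pin down what I am asking. How high is the climb to the saddle point? From which zero do I count it? When the structures stay as they are and the method changes, what does the height read? And where does the path end?

I settle my terms here: energies are given in electronic energy at ωB97M-V/def2-TZVP//B3LYP-D3(BJ)/ma-def2-SVP (with p functions on hydrogen) in a conductor-like polarizable continuum model of water and a barrier is counted from the separated molecules, unless something else is named; the geometries were optimised in that medium too. I take the plain count. The saddle point stands at a barrier of 16.7 kcal/mol above the separated molecules, in electronic energy at ωB97M-V/def2-TZVP//B3LYP-D3(BJ)/ma-def2-SVP (with p functions on hydrogen) in a conductor-like polarizable continuum model of water.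

That zero is one choice. The thiolate and the disulfide also meet in a complex, a minimum at the reactant end of the path, and I can start there. The same saddle point then stands at a barrier of 20.8 kcal/mol above the complex of the two partners, in electronic energy at ωB97M-V/def2-TZVP//B3LYP-D3(BJ)/ma-def2-SVP (with p functions on hydrogen) in a conductor-like polarizable continuum model of water.

I step over to the level of the geometries and ask how far apart the two zeros lie there. Counted from the complex of the two partners the barrier in electronic energy at B3LYP-D3(BJ)/ma-def2-SVP (with p functions on hydrogen) in a conductor-like polarizable continuum model of water is 4.3 kcal/mol higher than counted from the separated molecules. One caution: in a basis of this size each partner borrows the other's basis functions once the two are close, which lowers the complex and the transition state by a few kcal/mol against the separated molecules (basis-set superposition).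

Next I hold the structures still and swap the method, one after another. Level after level on the same structures (the saddle point and the minima on both sides, from B3LYP-D3(BJ)/ma-def2-SVP (with p functions on hydrogen)), the barrier in electronic energy above the separated molecules in a conductor-like polarizable continuum model of water reads 8.5 kcal/mol at B3LYP-D3(BJ)/ma-def2-SVP (with p functions on hydrogen), 10.8 kcal/mol at B3LYP-D3(BJ)/def2-TZVP, 12.2 kcal/mol at PBE0-D3(BJ)/def2-TZVP, 19.6 kcal/mol at ωB97X-D/def2-TZVP and 16.7 kcal/mol at ωB97M-V/def2-TZVP.

One question remains: where does the step lead? The path ends on a 2.1 kcal/mol reaction energy between the minima at the two ends of the path, in electronic energy at B3LYP-D3(BJ)/ma-def2-SVP (with p functions on hydrogen) in a conductor-like polarizable continuum model of water. I also get a 2.8 kcal/mol reaction energy between the minima at the two ends of the path, in electronic energy at ωB97M-V/def2-TZVP//B3LYP-D3(BJ)/ma-def2-SVP (with p functions on hydrogen) in a conductor-like polarizable continuum model of water.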